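`C=[C:7](C[CH:4]=[C:9](N)N)[NH:1]N`

C7-C4 forms, N1-C9 forms, N1-C7 breaks and C9-C4 drops to a single bond in `C=[C:7](C[CH:4]=[C:9](N)N)[NH:1]N>>C=[C:7]1C[CH:4]1[C:9](N)(N)[NH:1]N`. This step is classed by the bonds that change in it: a carbon-carbon bond forms, a carbon-nitrogen bond forms, a carbon-nitrogen bond breaks and a carbon-carbon double bond becomes a single bond; the other members are steps that start from one molecule, taken from two public data sets and computed anew, that share this pattern. The class takes in which changing bonds share an atom and leaves out all else in a structure; in size the members go up to 10 non-hydrogen atoms. The reactant is an open chain. C7 carries a terminal methylene group through a double bond, the N1 end of a hydrazine unit, and a methylene link to C4. C4 bears one hydrogen beside that link and is double-bonded to C9. C9 carries two amino groups. N1 bears one hydrogen and a terminal amino group. C7 and C4 are separated by the one carbon of the link. At the saddle point the reacting atoms C7, C4, C9 and N1 form a ring of four atoms. The product has a new three-membered ring made of C7, C4 and the link carbon. In it C7 bears no nitrogen, C4 bears C9 as a substituent on the ring, and C9 is a saturated carbon with two amino groups and N1. The two barriers are taken from the minimum at the reactant end of the path; one level serves throughout, B3LYP-D3(BJ)/def2-SVP in the gas phase, for geometries and harmonic frequencies too; in this class one molecule passes through the saddle point. A barrier with zero-point energy is the electronic barrier plus the change in the energy that vibrations retain at absolute zero. This step's barrier is 79.9 kcal/mol in electronic energy and 78.1 kcal/mol with zero-point energy: a correction of -1.8 kcal/mol. Among 180 steps of this class the correction runs from -3.8 kcal/mol to -1.2 kcal/mol in four cases of five, with -2.0 kcal/mol as its median; the step told here lies inside that range. A margin of 1.8 kcal/mol around the electronic barrier less 2.0 kcal/mol took in at least four in five of these steps: keep it for a further step. Checked on this step itself: 77.9 kcal/mol from the rule, 78.1 kcal/mol from the calculation, a distance of 0.2 kcal/mol, inside the margin.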